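`C=C/[CH:8]=[N+:6](/C)[O-:9].C[C:2]([N+](=O)[O-])=[CH2:3]`

Look at the ring of atoms in which the bonds change: C8, N6 and O9 come from `C=C/[CH:8]=[N+:6](/C)[O-:9]`, and C2 and C3 come from `C[C:2]([N+](=O)[O-])=[CH2:3]`. At the saddle point these reacting atoms form a ring of five, and its shape is exo. What do the drawn structures tell you? C8-C3 forms and O9-C2 forms. C8-N6 drops to a single bond, and C3-C2 drops to a single bond. C8 carries the vinyl group, N6 a methyl group, and C2 carries both a methyl group and the nitro group. The product is `C=C[C@@H:8]1[CH2:3][C@:2](C)([N+](=O)[O-])[O:9][N:6]1C`, in which the formal charges on N6 and O9 are gone.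

How high is the saddle point, and how does the answer depend on the level at which you ask? You need a convention for that: the level is B3LYP-D3(BJ)/def2-SVP in the gas phase and the energies are given in electronic energy, unless something else is named; a barrier is counted from the separated molecules. On the geometry's own surface the calculation finds a barrier of 7.5 kcal/mol in electronic energy above the separated molecules at B3LYP-D3(BJ)/def2-SVP in the gas phase. On the product side you get a reaction energy in electronic energy between the separate, relaxed molecules of the two sides at B3LYP-D3(BJ)/def2-SVP in the gas phase that comes to -28.6 kcal/mol.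

The saddle point and the minima stay as optimised, and every other level is a single point on them. Take the sister level of the geometry's own level to begin with. It yields a barrier of 16.6 kcal/mol in electronic energy above the separated molecules at B3LYP/6-31G(d)//B3LYP-D3(BJ)/def2-SVP in the gas phase. Against the starting value, in electronic energy in the gas phase, the change from B3LYP-D3(BJ)/def2-SVP to B3LYP/6-31G(d)//B3LYP-D3(BJ)/def2-SVP raises the barrier, counted from the separated molecules, by 9.1 kcal/mol.

What comes out of the next family of levels? With its first basis set you obtain a barrier of 7.9 kcal/mol in electronic energy above the separated molecules at M06-2X/6-31G(d)//B3LYP-D3(BJ)/def2-SVP in the gas phase. As for the shift, in electronic energy in the gas phase, the change from B3LYP-D3(BJ)/def2-SVP to M06-2X/6-31G(d)//B3LYP-D3(BJ)/def2-SVP moves the barrier, counted from the separated molecules, by 0.4 kcal/mol, which counts as about the same. With its second basis set the result is a barrier of 10.8 kcal/mol in electronic energy above the separated molecules at M06-2X/6-311+G(d,p)//B3LYP-D3(BJ)/def2-SVP in the gas phase. Here in electronic energy in the gas phase, the change from B3LYP-D3(BJ)/def2-SVP to M06-2X/6-311+G(d,p)//B3LYP-D3(BJ)/def2-SVP raises the barrier, counted from the separated molecules, by 3.2 kcal/mol.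

One family is left, again with two basis sets. For the first of them, in electronic energy in the gas phase, the change from B3LYP-D3(BJ)/def2-SVP to PBE0-D3(BJ)/def2-SVP//B3LYP-D3(BJ)/def2-SVP lowers the barrier, counted from the separated molecules, by 1.7 kcal/mol. For the second, in electronic energy in the gas phase, the change from B3LYP-D3(BJ)/def2-SVP to PBE0-D3(BJ)/def2-TZVP//B3LYP-D3(BJ)/def2-SVP raises the barrier, counted from the separated molecules, by 3.8 kcal/mol.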